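Notes to self on one saddle point, read level by level.

Six reacting atoms form the ring at the saddle point of this step, `N#C[C:1]#[C:4][CH2:2][B:3]1OCCO1.FC(F)(F)[CH:7]=[O:5]>>N#C[C:1](=[C:4]=[CH2:2])[C@H:7](C(F)(F)F)[O:5][B:3]1OCCO1`: going round, C1, C4, C2, B3, O5 and C7. On the left, C1 carries the cyano group and is triple-bonded to C4; C4 is joined to the methylene carbon C2, and C2 to B3. B3 belongs to a five-membered ring holding two oxygen atoms and two carbons. The other molecule has C7 double-bonded to O5, with the trifluoromethyl group and a hydrogen on C7. Comparing the two sides, two bonds form, C1-C7 and B3-O5, and C2-B3 breaks. In the drawing, C1-C4 drops to a double bond, C4-C2 rises to a double bond and O5-C7 drops to a single bond. The cyano group stays on C1. The step drawn here, read from left to right, is a propargylboration of an aldehyde, in which the far end of the triple bond takes the carbonyl carbon over a ring of six.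

The saddle point and the minima on both sides were optimised at B3LYP-D3(BJ)/def2-SVP in gas phase; every other level here is a single point on those geometries. How high is the barrier at the geometry's own level? By how much, and in which direction, does each other level shift it? And what becomes of the reaction energy? For these notes, here the level is B3LYP-D3(BJ)/def2-SVP in the gas phase, energies are told in electronic energy and a barrier is measured from the separated molecules, save where something else is named.

Shifts come first, one level at a time. To begin, from B3LYP-D3(BJ)/def2-SVP to B3LYP/6-31G(d)//B3LYP-D3(BJ)/def2-SVP the barrier, counted from the separated molecules, rises by 8.7 kcal/mol; both barriers are in electronic energy in the gas phase. The next two levels share a functional and differ in basis set. For the first of this pair, from B3LYP-D3(BJ)/def2-SVP to M06-2X/6-311+G(d,p)//B3LYP-D3(BJ)/def2-SVP the barrier, counted from the separated molecules, rises by 5.4 kcal/mol; both barriers are in electronic energy in the gas phase. For the second, from B3LYP-D3(BJ)/def2-SVP to M06-2X/def2-TZVP//B3LYP-D3(BJ)/def2-SVP the barrier, counted from the separated molecules, rises by 5.3 kcal/mol; both barriers are in electronic energy in the gas phase. To close the round, from B3LYP-D3(BJ)/def2-SVP to PBE0-D3(BJ)/def2-TZVP//B3LYP-D3(BJ)/def2-SVP the barrier, counted from the separated molecules, rises by 3.5 kcal/mol; both barriers are in electronic energy in the gas phase.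

Now the barriers themselves, in the same order, starting from the geometry's own level. The calculation finds a barrier that comes to 7.4 kcal/mol in electronic energy above the separated molecules at B3LYP-D3(BJ)/def2-SVP in the gas phase. The first single point carries a barrier that comes to 16.1 kcal/mol in electronic energy above the separated molecules at B3LYP/6-31G(d)//B3LYP-D3(BJ)/def2-SVP in the gas phase. The pair that shares a functional opens with a barrier that comes to 12.8 kcal/mol in electronic energy above the separated molecules at M06-2X/6-311+G(d,p)//B3LYP-D3(BJ)/def2-SVP in the gas phase. Its second member comes with a barrier that comes to 12.7 kcal/mol in electronic energy above the separated molecules at M06-2X/def2-TZVP//B3LYP-D3(BJ)/def2-SVP in the gas phase. The round ends on a barrier that comes to 10.9 kcal/mol in electronic energy above the separated molecules at PBE0-D3(BJ)/def2-TZVP//B3LYP-D3(BJ)/def2-SVP in the gas phase.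

That leaves the reaction energy, taken through the levels once again. The geometry's own level yields a reaction energy that comes to -47.0 kcal/mol in electronic energy between the separate, relaxed molecules of the two sides at B3LYP-D3(BJ)/def2-SVP in the gas phase. The first single point yields a reaction energy that comes to -39.5 kcal/mol in electronic energy between the separate, relaxed molecules of the two sides at B3LYP/6-31G(d)//B3LYP-D3(BJ)/def2-SVP in the gas phase. From the shared-functional pair comes a reaction energy that comes to -46.6 kcal/mol in electronic energy between the separate, relaxed molecules of the two sides at M06-2X/6-311+G(d,p)//B3LYP-D3(BJ)/def2-SVP in the gas phase. Its second member has a reaction energy that comes to -46.9 kcal/mol in electronic energy between the separate, relaxed molecules of the two sides at M06-2X/def2-TZVP//B3LYP-D3(BJ)/def2-SVP in the gas phase. The list closes with a reaction energy that comes to -44.5 kcal/mol in electronic energy between the separate, relaxed molecules of the two sides at PBE0-D3(BJ)/def2-TZVP//B3LYP-D3(BJ)/def2-SVP in the gas phase.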